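Let us start with what the forecaster has in front of it, and what it lacks. It sees two drawn molecules, the product, the bonds that change, and the method to be used. It sees no energy, no length, no bond order. We put the same drawing on the board: `COC/[CH:1]=[CH:3]/[CH:6]=[CH2:5].O=C[C:9](Br)=[CH2:7]>>COC[C@@H:1]1[CH:3]=[CH:6][CH2:5][CH2:7][C@@:9]1(Br)C=O`. To fix names, partner A is `[CH2:5]=[CH:6]/[CH:3]=[CH:1]/COC`, which bears C1, C3, C5 and C6, and partner B is `[CH2:7]=[C:9](Br)C=O`, which bears C7 and C9.

We read the drawing. The four carbons C1, C3, C6 and C5 make a chain with two double bonds, and a methoxymethyl group hangs on C1. C5 is a plain methylene end. In the other molecule C9 bears the bromine and the aldehyde group, and C7 is again a methylene end. Two new bonds close the ring: C5-C7 forms and C1-C9 forms. In the chain, C6-C3 rises to a double bond while C5-C6 and C3-C1 drop to single bonds, as does C7-C9 in the other molecule. The product is a six-membered carbocycle.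

Now the forecast. The forecaster reasoned that C7 should take the main attack, since it thought of C9 as the carbon that carries the activating groups. It expected C5-C7 to be the shorter of the two forming bonds at the saddle point, because that bond would join the two unsubstituted ends. It expected C1-C9 to be long there, because that bond would have to join the two substituted carbons. The forecaster thought that the exo arrangement would cost something, but that the activation of the two-carbon component should keep the climb from becoming large. From such lopsided, partly made bonds the forecaster inferred that the transition state would be early.

We turn to the calculation, geometry before anything else. The reacting atoms form a ring of six atoms at the saddle point, exo and with the aldehyde carbonyl group s-cis to the C7-C9 double bond, and that point carries a single imaginary frequency of 440i cm-1. Within that mode, of the stretching of the two forming bonds in the imaginary mode, C5-C7 makes up 83%. The bond between the two methylene ends is where we look now: the optimised structure has C5-C7 at 2.05 Å at the transition state. The forecast of 2.14 Å for C5-C7 is 0.09 Å longer than the calculated value and counts as a hit. For the bond between the two substituted carbons we find C1-C9 at 2.64 Å. On this second distance, the forecast of 2.55 Å for C1-C9 is 0.09 Å shorter than the calculated value and counts as a hit. Once the ring has closed, the path ends with C5-C7 at 1.53 Å at the product end of the path and C1-C9 at 1.54 Å.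

How far along are these bonds in electronic terms? A convention is needed for that: by bond order is meant the Wiberg bond order in the IAO basis, by charge the IAO charge, at B3LYP-D3(BJ)/def2-SVP. With it, C5-C7 has made 46% of its change in bond order at the transition state, and C1-C9 has made 19% of its change in bond order. For the pair, the two forming bonds have made 32% of their change in bond order on average. The chain of partner A has C5-C6 with a bond order of 1.45, C6-C3 with a bond order of 1.34 and C3-C1 with a bond order of 1.57. That brings us to the place of the saddle point on the path: the blind forecast that the transition state would be early holds: the transition state is early.

Which way do electrons move between the two molecules? Among the frontier orbitals, the gap from the HOMO of partner B to the LUMO of partner A at B3LYP-D3(BJ)/def2-SVP, 6.4 eV, is larger than the gap from the HOMO of partner A to the LUMO of partner B at B3LYP-D3(BJ)/def2-SVP, 4.0 eV. In the charges, partner A has given up 0.17 e of charge at the transition state.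

What remains is the height of the climb, and here the bookkeeping comes in: energies are given in electronic energy at PBE0-D3(BJ)/def2-SVP//B3LYP-D3(BJ)/def2-SVP in the gas phase, unless something else is named, and a barrier is counted from the separated molecules. We can split the climb into what it takes to bend each molecule and what they get back from each other. On the bending side, the electronic distortion energy of partner A at B3LYP-D3(BJ)/def2-SVP in the gas phase, 19.4 kcal/mol, is larger than that of partner B, 10.6 kcal/mol. Against that stands an electronic interaction energy of -23.3 kcal/mol between the two distorted partners at the transition state at B3LYP-D3(BJ)/def2-SVP in the gas phase. One value for the saddle point is a 6.8 kcal/mol barrier in electronic energy above the separated molecules at B3LYP-D3(BJ)/def2-SVP in the gas phase. The whole ring closure comes with a reaction energy of -58.1 kcal/mol in electronic energy between the separate, relaxed molecules of the two sides at PBE0-D3(BJ)/def2-SVP//B3LYP-D3(BJ)/def2-SVP in the gas phase. For the climb itself we arrive at a 5.6 kcal/mol barrier in electronic energy above the separated molecules at PBE0-D3(BJ)/def2-SVP//B3LYP-D3(BJ)/def2-SVP in the gas phase. As to that height, the blind forecast of 13.0 kcal/mol for the barrier in electronic energy above the separated molecules at PBE0-D3(BJ)/def2-SVP//B3LYP-D3(BJ)/def2-SVP in the gas phase lies 7.4 kcal/mol over the calculated value. With the geometries unchanged, a better level, ωB97M-V/def2-TZVP, gives this step a barrier of 15.1 kcal/mol and a reaction energy of -49.5 kcal/mol.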